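In `COC(OC)/[CH:5]=[CH:6]/[CH2:3][S@+:1](C)[CH2-:9]>>COC(OC)[C@H:5]([CH2:9][S:1]C)[CH:6]=[CH2:3]`, C5 carries a dimethyl acetal carbon, which bears two methoxy groups and one hydrogen, and S1 carries a methyl group.

The step drawn here, read from left to right, is a [2,3]-sigmatropic rearrangement of an allylic sulfonium or ammonium ylide.

What is the reactant? It is the allylic sulfonium ylide `[CH2-:9][S@@+:1](C)[CH2:3]/[CH:6]=[CH:5]/C(OC)OC`. S1 bears a formal positive charge and three carbons: the methyl group, the methylene carbon C3 and the methylene carbon C9. C9 bears the formal negative charge and two hydrogens. C3 links S1 to C6, and C6 shares a double bond with C5. Each of these two alkene carbons has one hydrogen. As drawn, the acetal carbon on C5 and C3 on C6 stand trans across that double bond, and S1 is a stereocentre.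

Which bonds change? C5-C9 forms, joining the ylide carbon to the alkene carbon that bears the acetal. C3-S1 breaks. C6-C3 rises to a double bond, and C5-C6 drops to a single bond. C9 and S1 are joined by a single bond in both drawn structures.

What do the reacting atoms make at the saddle point? There S1, C3, C6, C5 and C9 form a ring of five atoms.

What is new in the product `[CH2:3]=[CH:6][C@@H:5]([CH2:9][S:1]C)C(OC)OC`? It has the new bond C5-C9 and a terminal vinyl group made of C6 and C3. C5 now bears one hydrogen, the acetal carbon, C6 and C9, and it is a stereocentre as drawn. S1 is now a neutral thioether sulfur that bears C9 and the methyl group, and the formal charges are gone.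

Gas phase, electronic energies, barriers from the reactant at its lowest located minimum; the geometries come from B3LYP-D3(BJ)/def2-SVP.

This step's barrier is 1.7 kcal/mol at B3LYP-D3(BJ)/def2-SVP and 1.7 kcal/mol at B3LYP-D3(BJ)/def2-TZVP: it moves by 0.0 kcal/mol.

Its class, 31 steps computed alike, has a median of +1.7 kcal/mol for that change, with eight of ten from -0.1 kcal/mol to +2.3 kcal/mol: this step lies inside that span.

In eight of ten or more of these steps the class's median, added to the barrier at B3LYP-D3(BJ)/def2-SVP, gave the barrier at B3LYP-D3(BJ)/def2-TZVP to within 1.8 kcal/mol: on a next step of the class computed alike allow for that much.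

For this step too the sum came within the allowance: 3.4 kcal/mol, 1.7 kcal/mol from its barrier at B3LYP-D3(BJ)/def2-TZVP; with nothing added the two barriers lie 0.0 kcal/mol apart; this step is one of the 31 steps counted.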